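`C[Si](C)(C)Cc1ccc[n:8][c:2]1[N:4]=[N+:6]=[N-:3]>>C[Si](C)(C)Cc1ccc[n:8]2[c:2]1[n:4][n:6][n:3]2`

`c1cc(C2CC2)[c:2]([N:4]=[N+:6]=[N-:3])[n:8]c1>>c1cc(C2CC2)[c:2]2[n:4][n:6][n:3][n:8]2c1`

Each of the two reactions drawn here, read from left to right, is an azide-tetrazole ring closure.

One group is swapped between the two structures: the (trimethylsilyl)methyl member carries a (trimethylsilyl)methyl group on the pyridine ring, and the cyclopropyl member carries a cyclopropyl group at that position. Each starting molecule is a pyridine with an azide group on C2, the ring carbon bonded to the ring nitrogen N8. The azide chain runs from N4, which is bonded to C2, through N6 to the end nitrogen N3. As drawn, N6 bears a plus charge and N3 a minus charge. In both members, the end of the chain bonds to the ring nitrogen: N8-N3 forms. No bond breaks as drawn. C2-N4 gains double-bond character. The new ring has five atoms: C2, N4, N6, N3 and N8. The changed group sits on an unlabelled ring carbon next to C2, and C2 lies between that carbon and N8. In the (trimethylsilyl)methyl member, a methylene links this carbon to a silicon bearing three methyl groups. In the cyclopropyl member, this carbon is bonded directly to a three-membered carbon ring. Each product is a tetrazole ring fused to the pyridine ring, sharing C2 and N8, and is drawn with no formal charges.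

No structure is optimised anew in the solvent model: the geometries are the gas-phase ones; which barrier is the lower is said only for gaps over 1.0 kcal/mol; the two barriers have the same kind of zero: the reactant at its lowest located minimum; the barriers are given in electronic energy, all of them at B3LYP-D3(BJ)/def2-SVP.

In the gas phase, the (trimethylsilyl)methyl member has a barrier of 20.0 kcal/mol and the cyclopropyl member one of 19.5 kcal/mol; at 0.5 kcal/mol apart the two are too close to call.

In a conductor-like polarizable continuum model of acetonitrile the calculation gives 19.6 kcal/mol for the (trimethylsilyl)methyl member and 18.4 kcal/mol for the cyclopropyl member, a gap of 1.2 kcal/mol with the cyclopropyl member as the lower.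

With the change of medium the (trimethylsilyl)methyl member's barrier moves by -0.4 kcal/mol and the cyclopropyl member's by -1.1 kcal/mol; the gap, the cyclopropyl member's barrier less the (trimethylsilyl)methyl member's, goes from -0.5 kcal/mol to -1.2 kcal/mol: a move of 0.7 kcal/mol.

With 424 pairs of 368 reactions of this class counted, 1.0 kcal/mol is the median size of a barrier's move and 0.3 kcal/mol that of a gap's; eight of ten gaps move by 0.5 kcal/mol or less; among the 82 pairs with a called gap in the gas phase the order is the same in the conductor-like model of acetonitrile for 59, the other way round for none and too close to call for 23; this pair is among those counted.

Should a further pair of this class come up, the gap in the conductor-like model of acetonitrile is usually found within 0.5 kcal/mol of the gap in the gas phase; a single barrier is another matter: its median move, 1.0 kcal/mol, is at least twice the gap's, 0.3 kcal/mol; none of these numbers says how accurate the continuum model is.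

With 0.7 kcal/mol, the move of this pair's gap lies beyond the allowance of 0.5 kcal/mol; the order of the two is too close to call in the gas phase and called in the conductor-like model of acetonitrile, with the cyclopropyl member the lower.

How often such an estimate holds was counted on some computed cases of the class; for further cases it may hold less often.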